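`Fc1ccc([C+]([CH:2]=[CH2:9])[CH:7]=[CH2:1])cc1>>Fc1ccc(C2=[CH:7][CH2:1][CH2:9][CH+:2]2)cc1`

`COc1ccc([C+]([CH:2]=[CH2:9])[CH:7]=[CH2:1])cc1>>COc1ccc(C2=[CH:7][CH2:1][CH2:9][CH+:2]2)cc1`

Read from left to right, both reactions drawn here are of one class: each is a 4 pi electrocyclic ring closure of a pentadienyl cation.

The single change between the two structures is one group on the benzene ring: a fluorine atom in the 4-fluorophenyl member, a methoxy group in the 4-methoxyphenyl member. That group stands on the ring carbon opposite the one that joins the benzene ring to the rest of the cation. It sits further off from the reacting atoms: neither on an atom that gains or loses a bond, nor next to one. The rest of the two molecules is the same. A central carbon, unlabelled and drawn with the positive charge, carries the benzene ring and two vinyl arms. One arm runs from C2 to its methylene end C9, the other from C7 to its methylene end C1. Ring closure joins those two ends: C9-C1 forms in both reactions, and nothing breaks as drawn. C9-C2 drops to a single bond, and C7-C1 drops to a single bond. On the product side a double bond stands between the central carbon and C7, and the positive charge is drawn on C2. Each product is a cation built on a five-membered carbon ring, with the substituted benzene ring attached to it.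

All barriers here come from one level, B3LYP-D3(BJ)/def2-SVP, in the gas phase; one set of geometries, from B3LYP-D3(BJ)/def2-SVP, serves both kinds of energy, and the harmonic frequencies come from there too; the two barriers have the same kind of zero: the reactant at its lowest located minimum; no lower barrier is named where the two lie within 1.0 kcal/mol; a free energy here means 298.15 K and an ideal gas at 1 atm for every molecule.

For the 4-fluorophenyl member the barrier in electronic energy is 14.9 kcal/mol, for the 4-methoxyphenyl member it is 18.9 kcal/mol: the two lie 4.0 kcal/mol apart, and the 4-fluorophenyl member has the lower barrier.

In free energy one finds a barrier of 14.8 kcal/mol for the 4-fluorophenyl member and of 18.8 kcal/mol for the 4-methoxyphenyl member: the two lie 4.0 kcal/mol apart, and the 4-fluorophenyl member has the lower barrier.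

From electronic energy to free energy the 4-fluorophenyl member's barrier moves by -0.1 kcal/mol and the 4-methoxyphenyl member's by -0.1 kcal/mol; the gap, the 4-methoxyphenyl member's barrier less the 4-fluorophenyl member's, stays at +4.0 kcal/mol: unchanged to the tenth.

Taking the counted pairs of the class together, 72 pairs of 38 reactions, 0.1 kcal/mol is the median size of a barrier's move and 0.2 kcal/mol that of a gap's; eight of ten gaps move by 0.8 kcal/mol or less; where the gap is called in electronic energy, in 61 pairs, the order holds in free energy in 59, turns in none and is too close to call in 2; the class's count takes in this pair too.

Turning to a further pair of the class, the gap in electronic energy stands for the gap in free energy, give or take 0.8 kcal/mol in eight cases of ten; a single barrier moves no further here than a gap: 0.1 kcal/mol in the median against 0.2 kcal/mol; what is counted is what the change of the kind of energy does to a pair's gap, not the error of the harmonic treatment.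

For this pair the gap's move is 0.0 kcal/mol: within the 0.8 kcal/mol that covers eight cases of ten; the order of the two holds, with the 4-fluorophenyl member the lower in electronic energy as in free energy.

How often such an estimate holds was counted on some computed cases of the class; for further cases it may hold less often.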